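Question: how high is the barrier when `[CH2:6]=[N+:4]=[N-:2]` adds to `CC(C)(C)/[CH:7]=[CH:5]/[N+](=O)[O-]` to give `CC(C)(C)[C@@H]1CN=N[C@H]1[N+](=O)[O-]`, how long are the two forming bonds at the transition state, and where on the path does that transition state lie?

The forecaster thought at once of a dipole closing onto an alkene in a single transition state. As drawn, C6 is the methylene end of the diazo unit and N2 its terminal nitrogen. C5 carries the nitro group and C7 the tert-butyl group. Two bonds form, C6-C7 and N2-C5, and the product holds a five-membered ring.

The forecaster reasoned that the nitro group would pull electron density out of the alkene and make C7 the electrophilic carbon. It reasoned that C6 should be the nucleophilic end of the dipole, so that the C6-C7 contact should be the tighter of the two at the transition state. The forecaster judged N2 the weaker nucleophilic terminus and expected the distance to C5 to stay appreciably longer. The tert-butyl group on C7 was expected to stretch the C6-C7 distance somewhat and to add to the barrier. The forecaster argued that a nitro group should still keep the climb above the separated reactants small. Because two pi bonds would be traded for two sigma bonds with a large release of energy, the forecaster expected a transition state close to the reactants, with both forming bonds still long.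

Now the calculation, starting with names: partner A is `[CH2:6]=[N+:4]=[N-:2]`, which bears N2, N4 and C6, and partner B is `CC(C)(C)/[CH:7]=[CH:5]/[N+](=O)[O-]`, which bears C5 and C7. At the saddle point the reacting atoms form a ring of five atoms, and the optimised structure has a single imaginary frequency of 394i cm-1. The carbon-carbon contact comes out as a C6-C7 distance of 2.14 Å at the transition state. On this length, the forecast of 2.30 Å for C6-C7 is 0.16 Å longer than the calculated value. The second contact shows an N2-C5 distance of 2.45 Å. The forecast of 2.55 Å for N2-C5 is 0.10 Å longer than the calculated value and counts as a hit.

The next question is how far the bonds have come. A convention is needed here: by bond order is meant the Wiberg bond order in the IAO basis, by charge the IAO charge, at B3LYP-D3(BJ)/def2-SVP. For the carbon-carbon bond, C6-C7 stands at 42% of its change in bond order at the transition state, and for its companion, N2-C5 stands at 22% of its change in bond order. Over both, the two forming bonds have made 32% of their change in bond order on average. Regarding the place of the saddle point on the path, the blind forecast that the transition state would be early holds: the transition state is early.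

The flow of charge between the two molecules can be read as well: partner A has given up 0.20 e of charge at the transition state.

Last comes the energy, and its convention stands in front: what follows is electronic energy at ωB97M-V/def2-TZVP on geometries from B3LYP-D3(BJ)/def2-SVP in the gas phase wherever nothing else is named, with each barrier counted from the separated molecules. The geometry's own method splits the climb into parts: the 15.0 kcal/mol of electronic energy to distort partner A, the 11.7 kcal/mol of electronic energy to distort partner B and the electronic interaction energy of -19.1 kcal/mol between them add up to the barrier of 7.6 kcal/mol in electronic energy above the separated molecules at B3LYP-D3(BJ)/def2-SVP in the gas phase. The overall step ends with a reaction energy in electronic energy between the separate, relaxed molecules of the two sides at ωB97M-V/def2-TZVP//B3LYP-D3(BJ)/def2-SVP in the gas phase that comes to -36.0 kcal/mol. The climb itself is found as an 11.0 kcal/mol barrier in electronic energy above the separated molecules at ωB97M-V/def2-TZVP//B3LYP-D3(BJ)/def2-SVP in the gas phase. Set against that value, the blind forecast of 12.0 kcal/mol for the barrier in electronic energy above the separated molecules at ωB97M-V/def2-TZVP//B3LYP-D3(BJ)/def2-SVP in the gas phase lies 1.0 kcal/mol over the calculated value and counts as a hit.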